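The reaction `C[C:7](Cl)=[C:9]=O.C1C[CH:1]=[CH:6]1>>C[C@:7]1(Cl)[C:9](=O)[C@@H:6]2CC[C@H:1]12` has to make two bonds, C7-C1 and C9-C6, and C7-C9 and C6-C1 each drop to a single bond. The step drawn here, read from left to right, is a [2+2] cycloaddition of a ketene with an alkene to a cyclobutanone.

The ketene is `C[C:7](Cl)=[C:9]=O`, a chain of three carbons with a chlorine atom on the middle one. That middle carbon is C7: it bears the methyl group and the chlorine atom, and it holds no hydrogen. C9 has two neighbours, C7 and the oxygen atom, with a double bond to each, and it carries no further substituent. One end of the C7-C9 unit therefore holds two substituents as drawn, and the other holds the oxygen.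

The alkene is `[CH:1]1=[CH:6]CC1`, cyclobutene, a four-membered ring of carbon atoms. Its double bond joins C6 and C1, and each of these two atoms carries one hydrogen and one methylene group of the ring. The two methylene groups are bonded to each other and complete the ring; they take part in none of the bond changes.

The labels pair the two molecules in one way: C7, with its methyl group and chlorine atom, is joined to C1, and C9, with its oxygen, is joined to C6. Each molecule offers two adjacent atoms, the ketene those of C7-C9 and the alkene those of C6-C1.

The product `C[C@:7]1(Cl)[C:9](=O)[C@@H:6]2CC[C@@H:1]21` holds a new four-membered ring of C7, C9, C6 and C1, a cyclobutanone that shares the C6-C1 bond with the old ring. C7 now bears four carbon or chlorine substituents, C9 is a carbonyl carbon between C7 and C6, and the drawing defines the configuration at C7, C6 and C1.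

Both barriers count from the separated molecules, at B3LYP-D3(BJ)/def2-SVP, with geometries and harmonic frequencies of that level, as ideal gases at 298.15 K and 1 atm each; in this class two molecules meet at the saddle point. From electronic to Gibbs free energy a barrier adds three changes: zero-point energy, thermal enthalpy, and entropy times minus the temperature. 7.1 kcal/mol in electronic energy, 21.0 kcal/mol in free energy: a correction of +13.9 kcal/mol. The entropy term alone comes to +13.7 kcal/mol: at the saddle point two molecules move as one unit, and free motion has turned into vibration. In the 86 reactions counted for this class the median correction is +14.1 kcal/mol, four in five from +12.9 kcal/mol to +14.9 kcal/mol; here it lies inside that range. A margin of 1.2 kcal/mol around the electronic barrier plus 14.1 kcal/mol took in at least four in five of these reactions: keep it for a further reaction. Here: 7.1 kcal/mol plus 14.1 kcal/mol makes 21.2 kcal/mol, against 21.0 kcal/mol computed: 0.2 kcal/mol apart, inside the margin.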